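The bonds that have to be made and broken carry their atom labels in the reaction as drawn: `C[CH:1]=[O:4].C[CH2:9][NH:3]O>>C/[CH:9]=[N:3]\O.C[CH2:1][OH:4]`. The steps classed with this one are steps that start from two molecules, taken from a public data set and computed anew; they share one pattern of bonds with it: a carbon-hydrogen bond forms, a hydrogen-oxygen bond forms, a carbon-hydrogen bond breaks, a hydrogen-nitrogen bond breaks, a carbon-nitrogen single bond becomes a double bond and a carbon-oxygen double bond becomes a single bond. Membership goes by the changing bonds and by which of them share an atom, not by what else the molecules bear; the largest member has 9 non-hydrogen atoms.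

Which bonds are these, label by label? H9-C9 breaks and C1-H9 forms; H3-N3 breaks and O4-H3 forms. C9-N3 rises to a double bond, and C1-O4 drops to a single bond.

What are the two molecules that meet? `C[CH:1]=[O:4]` is acetaldehyde: C1 bears a methyl group and one hydrogen and is doubly bonded to O4, which bears nothing further. `C[CH2:9][NH:3]O` is a hydroxylamine with an ethyl group on nitrogen: C9 bears a methyl group, H9 and one further hydrogen, and N3 bears a hydroxyl group and H3.

Which atoms make up the ring of the transition state? At the saddle point the reacting atoms form a ring of six atoms, running C1, H9, C9, N3, H3, O4.

What is new in the products? `C/[CH:9]=[N:3]\O` is the oxime of acetaldehyde, with the new double bond C9-N3; C9 now bears one hydrogen, and N3 bears none. `C[CH2:1][OH:4]` is ethanol, with the new bonds C1-H9 and O4-H3; C1 now bears two hydrogens, and O4 bears one.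

The geometries come from B3LYP-D3(BJ)/def2-SVP; the barriers, electronic energies in the gas phase, count from the separated molecules. This step's barrier reads 29.9 kcal/mol at B3LYP/def2-SVP and 25.3 kcal/mol at B3LYP-D3(BJ)/def2-SVP, a move by -4.6 kcal/mol. The class's own record, 47 steps computed alike: a median move of -4.5 kcal/mol, eight of ten from -6.1 kcal/mol to -3.6 kcal/mol: this step lies inside that span. An estimate for a next step of the class computed alike: its barrier at B3LYP/def2-SVP and the class's median on top, 1.6 kcal/mol either way, for the barrier at B3LYP-D3(BJ)/def2-SVP; eight of ten or more of the counted steps bear that out. On this step itself the barrier at B3LYP/def2-SVP lies 4.6 kcal/mol from the one at B3LYP-D3(BJ)/def2-SVP; the median added brings it to 25.4 kcal/mol, 0.1 kcal/mol away: within the allowance. This step is itself among the 47 steps counted.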